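Notes to self, this step: `CC[C:3]#[N+:2][CH-:5]/[CH:6]=[CH:10]\[CH3:7]>>CC/[CH:3]=[N:2]/[CH:5]=[CH:6]\[CH:10]=[CH2:7]`. C3 carries an ethyl group and is drawn triple-bonded to N2, which has the formal plus charge. The other neighbour of N2, C5, has the formal minus charge and one hydrogen. C6 and C10 share the drawn double bond, and C7 is bonded to C10, with H7 among its three hydrogens. As drawn, from left to right, this step is a [1,6] shift of hydrogen from a methyl group, cis to the dipole on the far carbon of the vinyl group, to the nitrile carbon of a C-vinyl nitrile ylide, giving a 2-azatriene. The reactant is an open chain, charged at two neighbouring atoms and neutral overall. The product, also an open chain, has no formal charges. H7-C3 forms and H7-C7 breaks: H7 passes from C7 to C3, and C3 then holds the former H7, the ethyl group and a double bond to nitrogen. C7-C10 rises to a double bond, which leaves C7 as a methylene end. C6-C5 rises to a double bond. C10-C6 drops to a single bond. One set of geometries, optimised at B3LYP-D3(BJ)/def2-SVP, serves both levels; the energies are electronic, in the gas phase; a reaction energy is the difference between the reactant and the product, each at its lowest located minimum. At B3LYP-D3(BJ)/def2-SVP this step's reaction energy is -25.0 kcal/mol; at ωB97M-V/def2-TZVP it is -29.2 kcal/mol: the reaction energy shifts by -4.2 kcal/mol. Over 166 counted steps of this class, the median shift is -4.0 kcal/mol, with eight of ten between -5.5 kcal/mol and -2.6 kcal/mol; this step, one of those counted, lies inside that span. For a further step of this class, take 4.0 kcal/mol off its reaction energy at B3LYP-D3(BJ)/def2-SVP to estimate the one at ωB97M-V/def2-TZVP, give or take 1.5 kcal/mol, that span's farthest reach from its median; the margin tells how well the one level can stand in for the other in this class, not how accurate either is. Worked on this step, -25.0 kcal/mol less 4.0 kcal/mol makes -29.0 kcal/mol; at ωB97M-V/def2-TZVP the calculation gives -29.2 kcal/mol, 0.2 kcal/mol away, inside the margin; taken over unchanged, the value at B3LYP-D3(BJ)/def2-SVP would lie 4.2 kcal/mol from the one at ωB97M-V/def2-TZVP.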